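In the bicyclic reactant of `C[C:3]1=[CH:9][C@H:4]2[O:7][C:6](=O)[C@:10]1(C(F)(F)F)[CH:5]=[CH:8]2>>O=[C:6]=[O:7].C[c:3]1[c:10](C(F)(F)F)[cH:5][cH:8][cH:4][cH:9]1`, a trifluoromethyl group sits on the bridgehead C10, next to the methyl-bearing alkene carbon C3, while the other bridgehead, C4, carries one hydrogen and the ring oxygen O7. The step drawn here, read from left to right, is a retro-Diels-Alder loss of carbon dioxide from the bicyclic adduct of a 2-pyrone and an alkyne. Three bridges join C4 and C10: C3 and C9, linked by a double bond; C5 and C8, linked by a double bond; and the lactone unit made up of O7 and the carbonyl carbon C6. Each ring of the reactant has six members. Two bonds break, C10-C6 and C4-O7, and these are the links of the lactone unit to the two bridgeheads. C6 departs with O7 and its carbonyl oxygen as carbon dioxide, `O=[C:6]=[O:7]`, in which O7-C6 rises to a double bond. The six carbons C3, C9, C4, C8, C5 and C10 make up the benzene ring of `C[c:3]1[cH:9][cH:4][cH:8][cH:5][c:10]1C(F)(F)F`, where C4 and C10 stand opposite each other. C10-C5, C10-C3, C8-C4 and C4-C9 gain double-bond character. C5-C8 and C3-C9, drawn double in the reactant, become bonds of that benzene ring. Nothing was optimised in a solvent model: the gas-phase geometries are kept, and the energy in such a model is computed on them as they are; every barrier is taken from the reactant at its lowest located minimum; the level is B3LYP-D3(BJ)/def2-SVP throughout, and the kind of energy is electronic. For this step a barrier of 14.2 kcal/mol in the gas phase stands beside one of 13.1 kcal/mol in a conductor-like polarizable continuum model of acetonitrile; that makes a shift of -1.1 kcal/mol. In the class as counted, 367 steps, the median shift of the barrier is -1.0 kcal/mol; eight of ten lie between -1.8 kcal/mol and -0.2 kcal/mol; this step, itself counted, lies within that span. As for a further step of this class, the class's rule gives that step's barrier in the conductor-like model of acetonitrile as the one in the gas phase less 1.0 kcal/mol, plus or minus 0.8 kcal/mol, the span's greatest distance from the median; what the margin covers is the shift's spread among the counted steps, not a model's error; more than half of the median shift is margin here (0.8 kcal/mol of 1.0 kcal/mol): the direction carries to a further step, the size much less so. On the present step 14.2 kcal/mol less 1.0 kcal/mol comes out at 13.2 kcal/mol; the calculation in the conductor-like model of acetonitrile gives 13.1 kcal/mol, a distance of 0.1 kcal/mol, inside the margin; without the 1.0 kcal/mol of the rule the gap is 1.1 kcal/mol.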